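`CO[C:7](=O)[CH-:4]S(C)(=O)=O.C=C[C:1](=[O:3])[O:5]C`

Take the anion first, and read off what sits on its reacting atom. C4 carries the negative charge as drawn, along with one hydrogen, a methylsulfonyl group attached through sulfur, and an ester group attached through C7. Now turn to the other partner, which is neutral. C1 is a carbonyl carbon. You will find a double bond from it to O3, a single bond to O5, which bears a methyl group, and a vinyl group on its remaining side. Here is the whole reaction: `CO[C:7](=O)[CH-:4]S(C)(=O)=O.C=C[C:1](=[O:3])[O:5]C>>C=C[C@:1]([C@H:4](S(C)(=O)=O)[C:7](=O)OC)([O-:3])[O:5]C`. As drawn, from left to right, this step is a 1,2-addition of a nucleophile to the carbonyl group of an unsaturated carbonyl compound.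

What can you count off that drawing? One bond forms, and that is C4-C1. The bond C1-O3 drops to a single bond. No bond is drawn as breaking, and no ring appears. In the product, C1 has four neighbours: C4, O3, O5 and a carbon of the vinyl group. The negative charge now stands on O3, while C4 keeps its hydrogen, its methylsulfonyl group and its ester group.

Let us settle two conventions, and then you can follow the path with me. Energies are given in electronic energy at B3LYP-D3(BJ)/ma-def2-SVP (with p functions on hydrogen) in a conductor-like polarizable continuum model of dimethyl sulfoxide and a barrier is counted from the complex of the two partners, unless something else is named; the geometries were optimised in that medium too. Also, by bond order is meant the Wiberg bond order in the IAO basis, by charge the IAO charge.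

How far apart do C4 and C1 stand partway through the stretch of the path in which the bonds change? The point at 52% of the stretch of the path in which the bonds change has an electronic energy at B3LYP-D3(BJ)/ma-def2-SVP (with p functions on hydrogen) in a conductor-like polarizable continuum model of dimethyl sulfoxide of 13.0 kcal/mol above the complex of the two partners, with 2.23 Å for C4-C1 (bond order 0.25). At what point is C4-C1 midway through its change? C4-C1 reaches half of its change at 66% of the stretch of the path in which the bonds change.

Where does the transition state lie? The transition state lies at 80% of that stretch. How far has the bond change come there? Judged by how far the bond change has come at the transition state, 72% (under 40% early, over 60% late), the transition state is late; the per cent of the stretch says where it lies on the way, which is another measure. The path has a single stage.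

How high is the barrier? The climb comes out as a 16.9 kcal/mol barrier at B3LYP-D3(BJ)/ma-def2-SVP (with p functions on hydrogen) in a conductor-like polarizable continuum model of dimethyl sulfoxide, in electronic energy, above the complex of the two partners. A second level of theory gives a 16.7 kcal/mol barrier at ωB97M-V/def2-TZVP//B3LYP-D3(BJ)/ma-def2-SVP (with p functions on hydrogen) in a conductor-like polarizable continuum model of dimethyl sulfoxide, in electronic energy, above the complex of the two partners.

Now go back to the two atoms C4 and C1, and look at the distance between them once more. The point at 98% of the stretch of the path in which the bonds change has an electronic energy at B3LYP-D3(BJ)/ma-def2-SVP (with p functions on hydrogen) in a conductor-like polarizable continuum model of dimethyl sulfoxide of 16.2 kcal/mol above the complex of the two partners, with 1.72 Å for C4-C1 (bond order 0.74). For the whole step, the calculation gives a 16.0 kcal/mol reaction energy at B3LYP-D3(BJ)/ma-def2-SVP (with p functions on hydrogen) in a conductor-like polarizable continuum model of dimethyl sulfoxide, in electronic energy, between the minima at the two ends of the path.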